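The forecaster pictured a single step on seeing `C(c1ccc(-c2nc(n[c:8]([O-:2])c2)N)cc1)C(C)C.C[CH2:5][Br:1]>>[c:8]1([O:2][CH2:5]C)nc(nc(-c2ccc(CC(C)C)cc2)c1)N.[Br-:1]`: O2 should attack the methylene carbon C5 from the rear and bromide should leave. The change drawn is an SN2 attack on an alkyl halide by an aryloxide. The substrate carries its formal charge on O2, which is bonded to C8. Its ring has six atoms, two of them nitrogen, and it also bears an amino group and an aryl group with an isobutyl chain. The bromoethane holds Br1 on C5, next to a methyl group. As drawn, O2-C5 forms and C5-Br1 breaks. In the product O2 is bonded to both C8 and C5, and bromide stands alone as an ion.

The forecaster reasoned that the charge of the substrate would spread over O2, the adjacent ring nitrogen and the ring. That spread was thought to make the anion a fairly weak nucleophile. The forecaster judged that the amino group and the aryl substituent would change this picture only slightly. The methyl group on C5 should raise the barrier slightly against a methyl halide. The forecaster assumed that the binding between the two partners would be partly given up at the saddle point, so a real barrier should remain. The forecaster inferred a single figure for the barrier from these points. The forecaster reasoned that a moderate exothermicity and a stabilised nucleophile would give a roughly central transition state. The breaking bond C5-Br1 should be clearly stretched there. The forming bond O2-C5 should stand well beyond its length in the product.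

How high is the barrier in the calculation? The origin of the energies and geometries is a neural network potential named OrbMol v2. Here energies are gas-phase electronic energy, counted from the partners' complex, except where stated. The computation returns a barrier of 16.0 kcal/mol. The blind forecast of 16.0 kcal/mol for the barrier proved right to the printed digit. One initial conformer underlies the barrier.

Now the electrons and the bonds. The charges and the Wiberg bond orders are from GFN2-xTB. The substrate has given up charge at the saddle point, and the bromoethane has taken up charge at the transition state. The computation yields O2-C5 with a bond order of 0.31 in the transition structure, C5-Br1 with a bond order of 0.53 and C8-O2 with a bond order of 1.39.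

The geometry comes last. The carbon-bromine bond appears as C5-Br1 measuring 1.98 Å in the path's first minimum and C5-Br1 measuring 2.42 Å at the saddle. The guess of 2.40 Å for C5-Br1 proved 0.02 Å too short. The carbon-oxygen bond appears as O2-C5 measuring 1.44 Å in the path's last minimum and O2-C5 measuring 2.07 Å in the transition structure. The forecast of 1.98 Å for O2-C5 ended up 0.09 Å too short. The potential stands in for ωB97M-V with def2-TZVPD.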